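I start with the drawn structures. Partner A is `COc1ccc([CH:6]=[N+:8]=[N-:5])cc1`, which bears N5, C6 and N8, and partner B is `[CH2:1]=[CH:3]SC`, which bears C1 and C3. In `COc1ccc([CH:6]=[N+:8]=[N-:5])cc1` the carbon C6 carries one hydrogen and a benzene ring, and that ring holds a methoxy group opposite to C6. C6 is drawn with a double bond to N8. N8 has a formal positive charge, the terminal N5 a formal negative one. In `CS[CH:3]=[CH2:1]` the carbon C3 carries the methylthio group. C1 is a plain methylene end.

Now the product, `COc1ccc([C@@H:6]2[N:8]=[N:5][C@H:3](SC)[CH2:1]2)cc1`. I read off the changes. C6-C1 forms. N5-C3 forms. C6-N8 drops to a single bond. C1-C3 drops to a single bond. The sulfur-bearing carbon ends up next to nitrogen, and the methylene end next to the carbon with the aryl group. The reacting atoms C6, N8, N5, C3 and C1 close a ring of five atoms.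

What is open? Does the ring close in one go, or is there a stop on the way? In the calculation, the path runs in one stage.

How close are the ends at the top of the path? The optimised saddle point has 2.19 Å for C6-C1 and 2.31 Å for N5-C3 at the transition state. At the end of the path I find C6-C1 measuring 1.55 Å at the product end of the path and N5-C3 measuring 1.49 Å.

How much bonding is already there? A word on the measures: charges are IAO charges and bond orders are Wiberg bond orders in the IAO basis, at B3LYP-D3(BJ)/def2-SVP. On that scale, C6-C1 has made 38% of its change in bond order at the transition state, and N5-C3 has made 30% of its change in bond order. Where does that place the top between the two ends? By the computed bond orders, the saddle point is early.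

Which partner hands electrons to the other? I look at the orbitals: the gap from the HOMO of partner B to the LUMO of partner A at B3LYP-D3(BJ)/def2-SVP, 4.3 eV, is smaller than the gap from the HOMO of partner A to the LUMO of partner B at B3LYP-D3(BJ)/def2-SVP, 5.3 eV. And the charge that actually moves? Here partner A has given up 0.06 e of charge at the transition state.

Now I need energies, and I fix the convention: the level is PBE0-D3(BJ)/def2-SVP//B3LYP-D3(BJ)/def2-SVP in the gas phase and the energies are given in free energy (low modes after Grimme, 1 M), unless something else is named; a barrier is counted from the complex of the two partners.

What does it cost to bend each partner into its shape at the top? On this count the electronic distortion energy of partner B at B3LYP-D3(BJ)/def2-SVP in the gas phase, 6.5 kcal/mol, is smaller than that of partner A, 20.1 kcal/mol. What comes back from the contact of the two? The computed answer is an electronic interaction energy of -16.9 kcal/mol between the two distorted partners at the transition state at B3LYP-D3(BJ)/def2-SVP in the gas phase.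

How high is the climb itself? I get a barrier of 18.8 kcal/mol in free energy (low modes after Grimme, 1 M) above the complex of the two partners at PBE0-D3(BJ)/def2-SVP//B3LYP-D3(BJ)/def2-SVP in the gas phase.

Where does the step end? The ring closure finishes with a reaction energy of -25.6 kcal/mol in free energy (low modes after Grimme, 1 M) between the minima at the two ends of the path at PBE0-D3(BJ)/def2-SVP//B3LYP-D3(BJ)/def2-SVP in the gas phase.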